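How far have the two new bonds come at the transition state of the step below, and how high is the barrier to reach it?

The step as drawn is `Fc1ccc([N:2]=[N+:6]=[N-:5])cc1.CO/[CH:7]=[CH:8]/C>>CO[C@@H:7]1[N:5]=[N:6][N:2](c2ccc(F)cc2)[C@H:8]1C`. The step drawn here, read from left to right, is a 1,3-dipolar cycloaddition of an azide to an alkene. Partner A is `[N-:5]=[N+:6]=[N:2]c1ccc(F)cc1`, which bears N2, N5 and N6, and partner B is `C/[CH:8]=[CH:7]/OC`, which bears C7 and C8.

Reading the structures, two bonds form: N2-C8 and N5-C7. The nitrogen N2 carries the fluorine-bearing aryl ring, and N5 is the terminal nitrogen of the azide chain, with N6 between them. On the alkene, C7 carries the methoxy group and C8 carries the methyl group. N2 therefore ends up bonded to the methyl-bearing carbon, and N5 to the methoxy-bearing carbon. C8-C7 drops to a single bond, and N2-N6 drops to a single bond. The product holds a five-membered ring of three nitrogens and two carbons. Three questions stay open: how far each new bond has come at the saddle point, which partner gives electrons, and what it costs to bend each partner into shape.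

The optimised saddle point has a single imaginary frequency of 377i cm-1 and shows lengths of 2.16 Å for N2-C8 and 2.17 Å for N5-C7 at the transition state. Those same bonds end as N2-C8 measuring 1.47 Å at the product end of the path and N5-C7 measuring 1.49 Å. Bond orders are Wiberg bond orders in the IAO basis and charges are IAO charges, at B3LYP-D3(BJ)/def2-SVP. Counted this way, N2-C8 has covered 33% of the way to its product bond order at the transition state, and N5-C7 has covered 36% of the way to its product bond order. The two forming bonds have made 34% of their change in bond order on average, and the transition state is early. The path runs in one stage. At the same point, the old bonds show N2-N6 with a bond order of 1.37 at the transition state, C8-C7 with a bond order of 1.45 and N5-N6 with a bond order of 2.05.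

Which partner gives electrons? Partner B has given up 0.16 e of charge at the transition state, and partner A has taken up 0.16 e of charge at the transition state. Among the atoms of partner B, C8 stands at -0.19 e on C8 at the reactant end of the path and then -0.10 e on C8 at the transition state. Of the two frontier orbital pairings, the gap from the HOMO of partner A to the LUMO of partner B at B3LYP-D3(BJ)/def2-SVP, 7.2 eV, is larger than the gap from the HOMO of partner B to the LUMO of partner A at B3LYP-D3(BJ)/def2-SVP, 4.6 eV.

For the energies, the setting, unless another is named: free energy (harmonic, 1 M), ωB97M-V/def2-TZVP//B3LYP-D3(BJ)/def2-SVP, the gas phase, with a barrier measured from the separated molecules. What does it cost to bend each partner into shape? In the computed split, the electronic distortion energy of partner B at B3LYP-D3(BJ)/def2-SVP in the gas phase, 10.4 kcal/mol, is smaller than that of partner A, 24.1 kcal/mol. The contact between them brings an electronic interaction energy of -18.7 kcal/mol between the two distorted partners at the transition state at B3LYP-D3(BJ)/def2-SVP in the gas phase.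

How high is the barrier? The calculation gives a barrier that comes to 33.3 kcal/mol above the separated molecules, in free energy (harmonic, 1 M) at ωB97M-V/def2-TZVP//B3LYP-D3(BJ)/def2-SVP in the gas phase. Where does the step end? It ends at a -15.9 kcal/mol reaction energy between the separate, relaxed molecules of the two sides, in free energy (harmonic, 1 M) at ωB97M-V/def2-TZVP//B3LYP-D3(BJ)/def2-SVP in the gas phase.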